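Let us begin with what the forecaster had on the board: the drawn structures, the bonds that change, the level and the medium, and no number from the calculation. The drawing runs `COC[c:7]1o[cH:4][cH:9][cH:3]1.C[N:5]=[O:1]>>COC[C@@:7]12O[C@@H:4]([CH:9]=[CH:3]1)[N:5](C)[O:1]2`. As drawn, from left to right, this step is a hetero-Diels-Alder reaction of a diene with a heterodienophile. Partner A is `COC[c:7]1[cH:3][cH:9][cH:4]o1`, which bears C3, C4, C7 and C9, and partner B is `C[N:5]=[O:1]`, which bears O1 and N5.

We read the structures before anything else. Partner A is a five-membered ring with its oxygen between C4 and C7. C7 carries the methoxymethyl group and C4 carries a hydrogen. Partner B has a methyl group on N5 and a double bond from N5 to O1. Two bonds form, C4-N5 and C7-O1, and the ring oxygen stays behind as a bridge between C4 and C7. In the drawn product C9-C3 rises to a double bond, C4-C9 and C3-C7 drop to single bonds, and N5-O1 drops to a single bond.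

The forecaster reasoned that nitrogen would be the electrophilic end of partner B and oxygen the nucleophilic end. It reasoned that the unsubstituted C4 would be the more nucleophilic end of the ring. It expected the methoxymethyl group on C7 to favour a longer, less developed bond to oxygen. C4-N5 should therefore stand shorter than C7-O1 at the transition state. The forecaster pictured both forming bonds as moderately stretched there.

For the height, the forecaster thought the weak nitrogen-oxygen pi bond would make partner B very reactive. It reasoned that partner A would pay a penalty on giving up the stabilisation of its ring. It assumed that joining two molecules would cost translational and rotational entropy. It expected the methoxymethyl group to help slightly by raising the electron density of the ring. The forecaster judged these terms together and committed to one value for the free energy of activation. The forecaster also reasoned that the overall free energy change would lie close to thermoneutral. That should place the transition state in the middle of the path.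

We turn to the height. Energies are given in free energy (low modes after Grimme, 1 M) at ωB97M-V/def2-TZVP//B3LYP-D3(BJ)/def2-SVP in the gas phase and a barrier is counted from the separated molecules, unless something else is named. In the calculation, the barrier in free energy (low modes after Grimme, 1 M) above the separated molecules in the gas phase, always with the saddle point and the minima on both sides as optimised at B3LYP-D3(BJ)/def2-SVP, comes to 23.7 kcal/mol at B3LYP-D3(BJ)/def2-SVP, 28.9 kcal/mol at B3LYP-D3(BJ)/def2-TZVP, 20.7 kcal/mol at PBE0-D3(BJ)/def2-SVP, 24.6 kcal/mol at PBE0-D3(BJ)/def2-TZVP and 29.8 kcal/mol at ωB97M-V/def2-TZVP. The blind forecast of 19.0 kcal/mol for the barrier in free energy (low modes after Grimme, 1 M) above the separated molecules at ωB97M-V/def2-TZVP//B3LYP-D3(BJ)/def2-SVP in the gas phase turned out 10.8 kcal/mol too low. Between the two sides of the step we find a reaction energy of 7.2 kcal/mol in free energy (low modes after Grimme, 1 M) between the separate, relaxed molecules of the two sides at ωB97M-V/def2-TZVP//B3LYP-D3(BJ)/def2-SVP in the gas phase.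

Now the frontier orbitals. For partner A the calculation has the HOMO of partner A at -6.2 eV at B3LYP-D3(BJ)/def2-SVP and the LUMO of partner A at 0.1 eV at B3LYP-D3(BJ)/def2-SVP. Partner B has the HOMO of partner B at -6.2 eV at B3LYP-D3(BJ)/def2-SVP and the LUMO of partner B at -2.3 eV at B3LYP-D3(BJ)/def2-SVP. The gap from the HOMO of partner B to the LUMO of partner A at B3LYP-D3(BJ)/def2-SVP, 6.3 eV, is larger than the gap from the HOMO of partner A to the LUMO of partner B at B3LYP-D3(BJ)/def2-SVP, 3.9 eV. The bond orders are of Wiberg's kind, in the IAO basis and the charges are IAO charges, at B3LYP-D3(BJ)/def2-SVP. Partner A has given up 0.32 e of charge at the transition state.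

Next we look at the new bonds. The optimised saddle point has C4-N5 at 1.67 Å at the transition state. The forecast of 2.10 Å for C4-N5 turned out 0.43 Å too long. The same structure has C7-O1 at 2.08 Å. The forecast of 2.35 Å for C7-O1 turned out 0.27 Å too long.

How far have the bonds come? For the two being made we read a bond order of 0.71 for C4-N5 and a bond order of 0.33 for C7-O1. Around the ring of partner A stand a bond order of 1.54 for C9-C3, a bond order of 1.11 for C4-C9 and a bond order of 1.28 for C3-C7. In partner B there is a bond order of 1.28 for N5-O1. C4-N5 has covered 75% of the way to its product bond order, and C7-O1 has covered 36% of the way to its product bond order. On average the two forming bonds stand at 55% of their change in bond order. The blind forecast that the transition state would be central holds: the transition state is central.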